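`c1cc2n(cc1)c([c:5]([C:8](=[O:6])[N:1]([CH2:3]CO)[CH2:4][CH3:7])[n:2]2)-c1cc(ccc1)C(F)(F)F`

A: Start with the rings and how they are joined.

B: An imidazole and a pyridine are fused through a shared nitrogen and a shared carbon. A single bond links the imidazole to a benzene ring, which bears a trifluoromethyl group at its meta position. Beside that bond sits C5 of the imidazole, bonded to ring nitrogen N2 and carrying the carbonyl carbon C8.

A: Show me the whole molecule.

B: Here it is: `c1cc2n(cc1)c([c:5]([C:8](=[O:6])[N:1]([CH2:3]CO)[CH2:4][CH3:7])[n:2]2)-c1cc(ccc1)C(F)(F)F`. Nitrogen N1 bears an ethyl group, C4-C7, and a hydroxyethyl arm that begins at C3.

A: What moves?

B: The motion is a turn around the bond from carbon to nitrogen of a tertiary amide.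

A: Then the axis is C8-N1, with O6 on C8 and those chains on N1.

B: The origin of the structures and energies is OrbMol v2, a neural network potential.

A: What did the forecaster think beforehand?

B: The forecaster was given the drawing, the kind of step and a note on the starting form, and no number. It reasoned that the barrier came mainly from losing the donation of the nitrogen lone pair into the carbonyl, and it took a simple dialkyl amide as its base. It judged that the crowded fused ring and its neighbouring aryl group pressed against the amide, and that strain relieved at the saddle lowered the barrier. It let the electron-poor ring and that ring's competing conjugation with the carbonyl roughly cancel. It thought the hydroxyl on the arm could reach O6 and stabilise the start, though a new contact with N1 or N2 at the saddle left only a modest net rise. It let the ethyl group simply swing past. At the saddle it pictured N1 pyramidalising and the axis stretching toward a single bond.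

A: What did the calculation find?

B: Numbers mean gas-phase electronic energy, counted from the first minimum. The rotation takes a climb of 18.9 kcal/mol to the saddle point. One starting conformer lies behind the barrier.

A: How did the forecast do?

B: On the barrier the forecaster said 15.0 kcal/mol, which is 3.9 kcal/mol too low.

A: Where does the path end?

B: The end lies at 0.8 kcal/mol against the start, which counts as level.

A: What changes places around the carbonyl?

B: The side of O6 is held by C3 in the starting form and by C4 in the final form. The dihedral angle O6-C8-N1-C4 passes from about 170° through 68° at the top of the barrier to about 0°. In the starting form the torsion O6-C8-N1-C3 is about 0°, at the top of the barrier -64°, in the final form about 180°.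

A: And the axis itself?

B: In the starting form C8-N1 is 1.35 Å, at the top of the barrier 1.43 Å, in the final form 1.36 Å. The guess for the axis at the transition state, 1.45 Å, lay 0.02 Å too long.

A: What happens at the nitrogen?

B: The angle sum at N1 is 359° in the starting form, about 340° at the top of the barrier and 360° in the final form. At the top of the barrier both groups on N1 lean toward O6, one on each face of the carbonyl plane.

A: And the carbonyl bond?

B: In the starting form C8-O6 is 1.23 Å, at the top of the barrier 1.21 Å, in the final form 1.22 Å.

A: Does anything else move?

B: A turn about C4-N1 comes with the motion. The torsion C7-C4-N1-C3 goes from about 105° through -166° at the top of the barrier to about -90°. The group joined through C8-C5 turns as well. At the top of the barrier the departure from flat about C8-C5 comes to about 10°; it is about 45° in the starting form and about 40° in the final form.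

A: What stayed outside this search?

B: Just one of the two ways over the top was calculated.

A: What stands behind the numbers?

B: OrbMol v2 approximates ωB97M-V/def2-TZVPD.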